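`Fc1ccc([N:3]=[N+:8]=[N-:5])cc1.CO[CH:7]=[CH2:6]`

The ring in which the bonds change holds five reacting atoms at the saddle point, N3, N8, N5, C6 and C7, and they stand labelled in `Fc1ccc([N:3]=[N+:8]=[N-:5])cc1.CO[CH:7]=[CH2:6]>>CO[C@@H:7]1[N:3](c2ccc(F)cc2)[N:8]=[N:5][CH2:6]1`. As drawn, from left to right, this step is a 1,3-dipolar cycloaddition of an azide to an alkene.

What can be read from the structures? N3 carries the fluorophenyl ring, N8 is the middle atom of the azide with its formal positive charge, and N5 is the terminal atom with its formal negative charge. On the alkene, C7 bears the methoxy group and C6 is the methylene end. Two bonds form, N3-C7 and N5-C6, and a ring closes between the two molecules. C7-C6 drops to a single bond, and N3-N8 drops to a single bond too.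

Where were the structures found? The saddle point and the minima on both sides were optimised at B3LYP-D3(BJ)/def2-SVP in the gas phase, and every other level is a single point on those structures. Open are the barrier and the reaction energy at each level.

How high is the barrier at the level of the optimisation? For the energies that come next, unless something else is named, barriers are counted from the separated molecules and given in electronic energy, in the gas phase, at B3LYP-D3(BJ)/def2-SVP. The calculation finds a barrier that comes to 12.8 kcal/mol above the separated molecules, in electronic energy at B3LYP-D3(BJ)/def2-SVP in the gas phase. Beside it stands a reaction energy that comes to -28.3 kcal/mol between the separate, relaxed molecules of the two sides, in electronic energy at B3LYP-D3(BJ)/def2-SVP in the gas phase.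

What comes out at the single point B3LYP-D3(BJ)/6-31G(d)? This calculation yields a barrier that comes to 10.9 kcal/mol above the separated molecules, in electronic energy at B3LYP-D3(BJ)/6-31G(d)//B3LYP-D3(BJ)/def2-SVP in the gas phase. The step carries a reaction energy that comes to -30.9 kcal/mol between the separate, relaxed molecules of the two sides, in electronic energy at B3LYP-D3(BJ)/6-31G(d)//B3LYP-D3(BJ)/def2-SVP in the gas phase. Going from B3LYP-D3(BJ)/def2-SVP to B3LYP-D3(BJ)/6-31G(d)//B3LYP-D3(BJ)/def2-SVP, in electronic energy in the gas phase, lowers the barrier, counted from the separated molecules, by 1.9 kcal/mol.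

What does M06-2X/6-31G(d) give, with the same basis set? The computed step has a barrier that comes to 16.6 kcal/mol above the separated molecules, in electronic energy at M06-2X/6-31G(d)//B3LYP-D3(BJ)/def2-SVP in the gas phase. With it comes a reaction energy that comes to -36.6 kcal/mol between the separate, relaxed molecules of the two sides, in electronic energy at M06-2X/6-31G(d)//B3LYP-D3(BJ)/def2-SVP in the gas phase. Going from B3LYP-D3(BJ)/def2-SVP to M06-2X/6-31G(d)//B3LYP-D3(BJ)/def2-SVP, in electronic energy in the gas phase, raises the barrier, counted from the separated molecules, by 3.8 kcal/mol.

And with the basis set of M06-2X/def2-TZVP? This single point yields a barrier that comes to 22.3 kcal/mol above the separated molecules, in electronic energy at M06-2X/def2-TZVP//B3LYP-D3(BJ)/def2-SVP in the gas phase. The step carries a reaction energy that comes to -28.5 kcal/mol between the separate, relaxed molecules of the two sides, in electronic energy at M06-2X/def2-TZVP//B3LYP-D3(BJ)/def2-SVP in the gas phase. Going from B3LYP-D3(BJ)/def2-SVP to M06-2X/def2-TZVP//B3LYP-D3(BJ)/def2-SVP, in electronic energy in the gas phase, raises the barrier, counted from the separated molecules, by 9.5 kcal/mol.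

What remains is ωB97X-D/def2-TZVP: what does it give? The computed step has a barrier that comes to 21.2 kcal/mol above the separated molecules, in electronic energy at ωB97X-D/def2-TZVP//B3LYP-D3(BJ)/def2-SVP in the gas phase. With it comes a reaction energy that comes to -28.6 kcal/mol between the separate, relaxed molecules of the two sides, in electronic energy at ωB97X-D/def2-TZVP//B3LYP-D3(BJ)/def2-SVP in the gas phase. Going from B3LYP-D3(BJ)/def2-SVP to ωB97X-D/def2-TZVP//B3LYP-D3(BJ)/def2-SVP, in electronic energy in the gas phase, raises the barrier, counted from the separated molecules, by 8.4 kcal/mol.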